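How high is the barrier to this motion? Start from the drawing, `CO[C:11](=O)[C@H:2]1[O:5][C@@H:9]([n:4]2cc(CNC(=O)c3ccc(S(N)(=O)=O)cc3)nn2)[C@H:10]([OH:1])[C@@H:3]([OH:6])[C@@H:8]1[OH:7]`. Start and end share this one drawing, with every bond kept. Behind the geometries and energies stands OrbMol v2, which is a neural network potential. The moving part is the ring C2-C8-C3-C10-C9-O5, closed by the bond from O5 back to C2. What happens here is a tetrahydropyran ring passing out of its chair. Around the ring, C2 carries a methyl ester through C11, C8 carries the hydroxyl O7, C3 the hydroxyl O6 and C10 the hydroxyl O1. C9 carries a triazole through N4, and that triazole leads by a methylene and an amide to a benzene ring bearing a sulfonamide. The drawing leaves questions open. Which way does each of these groups point in the starting chair, what shape does the ring reach at the far end, and how far apart in energy do the two ends lie? The chair is the one in which C11 on C2 is equatorial, O7 on C8 is equatorial, O6 on C3 is equatorial, O1 on C10 is equatorial and N4 on C9 is equatorial. The two minima are a chair and a boat-like form. The total pucker of the ring is 0.57 Å in the chair, 0.55 Å at the saddle point and 0.71 Å in the boat-like form. The potential was fitted to ωB97M-V in def2-TZVPD. Now the energies. Numbers mean gas-phase electronic energy, measured from the starting minimum. Leaving the chair, the ring makes a climb of 5.6 kcal/mol to the saddle point. A single initial conformer stands behind the barrier. The end minus the start is -0.2 kcal/mol, too little to call one the lower. Other ways out of this chair, and the other chair, were not computed.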